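`C[Si](C)(C)/[CH:1]=[CH:6]/[CH2:8][B:2](Cl)Cl>>C[Si](C)(C)[C@H:1]([CH:6]=[CH2:8])[B:2](Cl)Cl`

`COc1ccc(/[CH:1]=[CH:6]/[CH2:8][B:2](Cl)Cl)cc1>>COc1ccc([C@@H:1]([CH:6]=[CH2:8])[B:2](Cl)Cl)cc1`

As drawn, from left to right, either reaction is a 1,3-borotropic shift of an allylboron compound.

The single change between the two structures is the group on C1: a trimethylsilyl group in the trimethylsilyl member, a 4-methoxyphenyl group in the 4-methoxyphenyl member. The rest of the two reactants is identical. Each has a three-carbon chain of C8, C6 and C1. The boron atom B2 carries two chlorine atoms and is bonded to the methylene carbon C8, C8 is bonded to C6, and C6 is joined to C1 by a double bond. Besides the varied group, C1 carries one hydrogen. In either reaction, B2-C1 forms and B2-C8 breaks. C8-C6 rises to a double bond, and C6-C1 drops to a single bond. The varied group thus stands directly on C1, an atom that takes on a new bond. Silicon is the atom bonded to C1 in the trimethylsilyl member, and a ring carbon is in the 4-methoxyphenyl member, with the methoxy group further off at the para position of the ring. In each product, C1 is a stereocentre bearing hydrogen, the varied group, the boron atom with its two chlorines, and a vinyl group made up of C6 and a terminal methylene, C8.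

The two barriers have one kind of zero: the reactant at its lowest located minimum; electronic energy and the gas phase hold for every barrier here; one set of geometries, from B3LYP-D3(BJ)/def2-SVP, serves both levels; at 1.0 kcal/mol or less a gap counts as too close to call. The barriers at B3LYP/def2-SVP are 24.7 kcal/mol for the trimethylsilyl member and 28.8 kcal/mol for the 4-methoxyphenyl member; the trimethylsilyl member's is the lower by 4.1 kcal/mol. At B3LYP-D3(BJ)/def2-SVP the barrier is 21.2 kcal/mol for the trimethylsilyl member and 26.3 kcal/mol for the 4-methoxyphenyl member; between the two lies a gap of 5.1 kcal/mol, the trimethylsilyl member being the lower. The change from B3LYP/def2-SVP to B3LYP-D3(BJ)/def2-SVP moves the trimethylsilyl member's barrier by -3.5 kcal/mol and the 4-methoxyphenyl member's by -2.5 kcal/mol: the gap (the 4-methoxyphenyl member's barrier less the trimethylsilyl member's) goes from +4.1 kcal/mol to +5.1 kcal/mol and so moves by 1.0 kcal/mol. Over 90 counted pairs, made of 91 reactions of this class, barriers move by 2.5 kcal/mol in the median, gaps by 0.8 kcal/mol, each taken without its sign; in eight of ten pairs the gap moves by 1.1 kcal/mol at most; where the gap is called at B3LYP/def2-SVP, in 57 pairs, the order holds at B3LYP-D3(BJ)/def2-SVP in 52, turns in none and is too close to call in 5; this pair is among those counted. For a further pair of this class, the gap at B3LYP-D3(BJ)/def2-SVP is usually found within 1.1 kcal/mol of the gap at B3LYP/def2-SVP; a barrier by itself moves by 2.5 kcal/mol in the median, at least twice as far as a gap (0.8 kcal/mol); how true either level is lies outside these numbers. Worked on this pair: a move of 1.0 kcal/mol, within the 1.1 kcal/mol that eight of ten keep; and the order stands: the lower barrier is the trimethylsilyl member's at B3LYP/def2-SVP and at B3LYP-D3(BJ)/def2-SVP.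

How often such an estimate holds was counted on some computed cases of the class; for further cases it may hold less often.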